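`C=C[C:8]#[N+:1][O-:2].C1CC[C:7](=[S:9])CC1`

Reading the drawing for my own notes: C8 of `C=C[C:8]#[N+:1][O-:2]` carries a vinyl group and is triply bonded to N1, which bears a formal plus charge and holds O2 with a formal minus charge. On the other partner, `C1CC[C:7](=[S:9])CC1`, C7 is doubly bonded to S9 and is a member of a six-membered carbon ring, with a ring methylene on each side. The product side is `C=C[C:8]1=[N:1][O:2][C:7]2(CCCCC2)[S:9]1`. As drawn, from left to right, this step is a 1,3-dipolar cycloaddition of a nitrile oxide to a thiocarbonyl group.

Two bonds form: C8-S9 joins the nitrile carbon to sulfur, and O2-C7 joins the oxygen to the thiocarbonyl carbon. The new five-membered ring runs C8, N1, O2, C7, S9 and back to C8. C8-N1 is triple on the left and double on the right, and S9-C7 drops to a single bond. No bond is gone outright. The formal charges on N1 and O2 are absent on the product side, which is a neutral molecule. C8 now has three partners: the vinyl carbon, N1 and S9. C7 now carries O2, S9 and its two ring methylenes, so it belongs to both rings, as a spiro centre.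

One set of geometries, optimised at B3LYP-D3(BJ)/def2-SVP, serves both levels; reaction energies are differences between the separate, relaxed molecules of the two sides; all energies are electronic energies in the gas phase. The reaction energy of this step is -46.6 kcal/mol at M06-2X/def2-TZVP, -49.8 kcal/mol at ωB97M-V/def2-TZVP: the reaction energy shifts by -3.2 kcal/mol. In this class, with 71 steps counted, the same change of level shifts the reaction energy by -3.2 kcal/mol in the median, by -4.5 kcal/mol to -2.2 kcal/mol in eight of ten; this step is among those counted and lies inside that span. As to a further step of the class, the class's rule gives its reaction energy at ωB97M-V/def2-TZVP as the one at M06-2X/def2-TZVP less 3.2 kcal/mol, allowing 1.3 kcal/mol, that span's farthest reach from its median; the margin is on the shift between the two levels alone, not on how accurate either level is. On this step -46.6 kcal/mol less 3.2 kcal/mol gives -49.8 kcal/mol, which is the value computed at ωB97M-V/def2-TZVP to the tenth.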